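Which bonds have to be made and broken to get from the left side to the right side of `Fc1cc(F)c[c:4]([N+:9]#[C-:3])c1>>Fc1cc(F)c[c:4]([C:3]#[N:9])c1`?

C4-C3 is the bond that forms, and C4-N9 is the bond that breaks. As drawn, from left to right, this step is a rearrangement of an isocyanide to a nitrile. On the left stands an aryl isocyanide, a benzene ring of six carbons, two of which bear a fluorine atom. On that side the ring carbon C4 is bonded to N9, and N9 is joined by a triple bond to C3, the terminal atom of the group. The drawing gives N9 a formal positive charge and C3 a formal negative charge. On the right stands an aryl nitrile with the same ring. There C4 is bonded to C3, and C3 is joined by a triple bond to N9, now the terminal atom, and the drawing carries no formal charges. C3 and N9 bear neither hydrogen nor any further substituent on either side. C4 has two ring neighbours, each bearing a hydrogen atom, and the next ring atom beyond each neighbour is a fluorine-bearing carbon. Those two fluorine-bearing carbons are separated by one ring carbon with a hydrogen atom, and that carbon stands opposite C4.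

Only the level of the energy changes: the geometries are those of B3LYP-D3(BJ)/def2-SVP; the energies are electronic, in the gas phase; reaction energies are differences between the reactant and the product, each at its lowest located minimum. The reaction energy of this step is -19.2 kcal/mol at B3LYP-D3(BJ)/def2-SVP, -19.4 kcal/mol at ωB97M-V/def2-TZVP: the reaction energy shifts by -0.2 kcal/mol. For this class (192 counted steps), the shift has its median at -0.5 kcal/mol; -0.6 kcal/mol to -0.3 kcal/mol holds eight of ten; this step, one of those counted, lies over that span. On a further step of the class, take 0.5 kcal/mol off the value at B3LYP-D3(BJ)/def2-SVP, and the result estimates its reaction energy at ωB97M-V/def2-TZVP, allowing 0.2 kcal/mol, that span's farthest reach from its median; that margin is on the change of level alone. Applied to this step, the rule turns -19.2 kcal/mol into -19.7 kcal/mol (less 0.5 kcal/mol), against -19.4 kcal/mol at ωB97M-V/def2-TZVP, a gap of 0.3 kcal/mol, outside the margin.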